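Look at what sits around the reacting atoms in `COc1c(OC)cc(cc1OC)-c1c(-c2[c:6]c(c(cc2)OC)OC[CH:2]=[CH2:8])n(nc1)Cc1ccccc1>>[c:6]12[CH2:8][CH:2]COc2c(ccc1-c1c(cnn1Cc1ccccc1)-c1cc(OC)c(OC)c(OC)c1)OC`. C6 is the radical carbon of the aryl ring in the reactant. One ring neighbour of C6 carries the allyloxy group, and the other carries the five-membered ring with two nitrogens. C8 is the terminal methylene carbon of the allyl group, and C2 is the alkene carbon bonded to it. What has to change? One new bond, C8-C6, forms, and C8-C2 becomes single. The radical site of the product is C2. What happens here is a closure of a six-membered ring by an aryl radical onto an allyl group.

What would you expect from the structures alone? The forecaster reasoned that aryl radicals are highly reactive and that attack at an unsubstituted terminal carbon should be easy. It expected the tether of three atoms to make the geometry awkward, and it thought this would add to the cost. The forecaster argued that a strong sigma bond replacing the alkene pi bond should make the transition state early, so the forming bond should be long. The ring constraint was thought to pull that bond in slightly.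

So how do the bonds look in the calculation? The reactant has C8-C2 of length 1.32 Å at the path's start. The optimised transition state has a C8-C6 length of 2.34 Å in the transition structure, alongside a C8-C2 distance of 1.34 Å in the transition structure. The forecast of 2.30 Å for C8-C6 is 0.04 Å shorter than the calculated value. The product shows C8-C6 at 1.51 Å at the path's product end, alongside a C8-C2 distance of 1.48 Å at the path's end.

How high is the climb? Values are gas-phase electronic energy, counted from the minimum on the reactant side. Both geometries and energies were obtained with OrbMol v2 (a neural network potential). For this closure the calculation finds a barrier of 5.8 kcal/mol. The blind forecast of 7.5 kcal/mol for the barrier lies 1.7 kcal/mol over the calculated value. And where does the step finish? The calculation shows a reaction energy of -41.0 kcal/mol, from the first minimum to the last. The path was traced from a single initial conformer. The potential approximates ωB97M-V/def2-TZVPD.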